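Let us begin with what the forecaster had on the board: the structures, the bonds that change, the level, the medium and the question. None of the calculation's numbers reached it.

On the board we write `[F:4][C:8][F:2].COC(C)(C)[C:9]#[CH:1]>>COC(C)(C)[C:9]1=[CH:1][C:8]1([F:4])[F:2]`.

The step drawn here, read from left to right, is an addition of a singlet carbene to an alkyne (a cyclopropene forms).

Partner A is `[F:4][C:8][F:2]`, which bears F2, F4 and C8, and partner B is `[CH:1]#[C:9]C(C)(C)OC`, which bears C1 and C9.

C8 carries F2 and F4 and nothing else. C1 carries a hydrogen, and C9 carries a carbon with two methyl groups and a methoxy group. In the drawing C8-C1 and C8-C9 form, and a three-membered ring closes, with C1 and C9 left joined by a double bond.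

The forecaster reasoned that the two fluorines would temper the empty orbital of C8 and leave a mild electrophile. It thought that this carbene would reach for the less substituted and more exposed end of the alkyne. The forecaster expected the group on C9 to add encumbrance on that side. It concluded that C8-C1 should be the shorter forming bond at the transition state and C8-C9 the longer one. The forecaster expected a strongly exothermic step, and it judged that the transition state should be early. Both forming bonds should then stay long beside those of the product ring. The forecaster thought that the fluorines would make the carbene reluctant, and it reasoned that a stiff alkyne would be a slow partner. The forecaster guessed a figure for the barrier above the weak complex of the two partners from these two thoughts.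

Now to the saddle point that the calculation locates. It has a single imaginary frequency of 357i cm-1. The mode divides its motion between the two new contacts: C8-C1 makes up 25% of the stretching of the two forming bonds in the imaginary mode, and C8-C9 makes up 75% of the stretching of the two forming bonds in the imaginary mode.

Toward the hydrogen-bearing end of the alkyne, the optimised structure has C8-C1 measuring 2.52 Å at the transition state. The forecast of 2.20 Å for C8-C1 is 0.32 Å shorter than the calculated value. On the substituted end we read C8-C9 measuring 1.95 Å. The forecast of 2.60 Å for C8-C9 is 0.65 Å longer than the calculated value. The guess that C8-C1 would be the shorter forming bond does not hold: C8-C9 is the shorter one. For scale, the closed ring has C8-C1 measuring 1.45 Å at the product end of the path and C8-C9 measuring 1.45 Å.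

Lengths are one ruler, and we want a second one.

By bond order is meant the Wiberg bond order in the IAO basis, by charge the IAO charge, at B3LYP-D3(BJ)/def2-SVP.

The two new contacts carry C8-C1 with a bond order of 0.35 at the transition state and C8-C9 with a bond order of 0.42. Along the old triple bond we find C1-C9 with a bond order of 2.47. C8-C1 has covered 33% of the way to its product bond order, and C8-C9 has covered 41% of the way to its product bond order. The two forming bonds have made 37% of their change in bond order on average.

Where on the path does that place the saddle point? The blind forecast that the transition state would be early holds: the transition state is early.

What about charge between the two partners? Partner B has given up 0.11 e of charge at the transition state, and partner A has taken up 0.11 e of charge at the transition state. Now the frontier orbitals. The gap from the HOMO of partner A to the LUMO of partner B at B3LYP-D3(BJ)/def2-SVP, 9.1 eV, is larger than the gap from the HOMO of partner B to the LUMO of partner A at B3LYP-D3(BJ)/def2-SVP, 4.8 eV.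

We can turn to energies.

The level is ωB97X-D/def2-SVP//B3LYP-D3(BJ)/def2-SVP in the gas phase, the energies are given in free energy (harmonic, 1 atm) and a barrier is counted from the complex of the two partners, unless something else is named.

What does it cost to bring each partner into shape? The electronic distortion energy of partner B at B3LYP-D3(BJ)/def2-SVP in the gas phase, 6.9 kcal/mol, is larger than that of partner A, 0.7 kcal/mol. Once in that shape, the two meet with an electronic interaction energy of -2.6 kcal/mol between the two distorted partners at the transition state at B3LYP-D3(BJ)/def2-SVP in the gas phase. Across the whole step the calculation has a reaction energy of -51.0 kcal/mol between the minima at the two ends of the path, in free energy (harmonic, 1 atm) at ωB97X-D/def2-SVP//B3LYP-D3(BJ)/def2-SVP in the gas phase.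

Two barriers go on the board. The first is a 4.9 kcal/mol barrier above the separated molecules, in electronic energy at B3LYP-D3(BJ)/def2-SVP in the gas phase. The second, the one we came for, is a 14.5 kcal/mol barrier above the complex of the two partners, in free energy (harmonic, 1 atm) at ωB97X-D/def2-SVP//B3LYP-D3(BJ)/def2-SVP in the gas phase. The blind forecast of 14.0 kcal/mol for the barrier in free energy (harmonic, 1 atm) above the complex of the two partners at ωB97X-D/def2-SVP//B3LYP-D3(BJ)/def2-SVP in the gas phase lies 0.5 kcal/mol under the calculated value and counts as a hit. On the same geometries the more reliable ωB97M-V/def2-TZVP puts this step's reaction energy about 10 kcal/mol higher than ωB97X-D/def2-SVP does, which would make it about -41 kcal/mol in free energy.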